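Start with what has to happen in `C[C:9]#[CH:3].c1ccc2c(c1)O[B:2]([Cl:5])O2>>C/[C:9](=[CH:3]/[Cl:5])[B:2]1Oc2ccccc2O1`: C9-B2 has to form, C3-Cl5 has to form, and B2-Cl5 has to break. Read the drawing with care. C9 is the alkyne carbon that carries the methyl group, C3 is the terminal carbon with its hydrogen, and B2 stands in a five-membered ring with two oxygen atoms, a ring fused to a benzene ring. That ring is drawn intact on both sides. What changes at boron? It trades Cl5 for C9, and Cl5 ends on C3, so the two new bonds lie on the two ends of C9-C3, triple on the left and double on the right.

As drawn, from left to right, this step is a haloboration of an alkyne, boron and the halogen adding to one side over four centres.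

The saddle point of this step and the minima on both sides were optimised at B3LYP-D3(BJ)/def2-SVP, and each further level here is a single point on those geometries. So two questions stand open. How high is the barrier at each level, and how far does each number lie from the one at the geometry's own level?

Before any number, a word on counting: unless something else is named, barriers are counted from the separated molecules and given in electronic energy, in the gas phase, at B3LYP-D3(BJ)/def2-SVP. So what does the step cost you? The calculation gives a 26.4 kcal/mol barrier in electronic energy above the separated molecules at B3LYP-D3(BJ)/def2-SVP in the gas phase. And the balance between the two sides? The step comes out with a -19.4 kcal/mol reaction energy in electronic energy between the separate, relaxed molecules of the two sides at B3LYP-D3(BJ)/def2-SVP in the gas phase.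

Now go through the single points, one name after another, and begin with the two levels whose names open like that of the geometry's own level. The first of these has a 32.6 kcal/mol barrier in electronic energy above the separated molecules at B3LYP/6-31G(d)//B3LYP-D3(BJ)/def2-SVP in the gas phase. Beside that barrier stands a -17.4 kcal/mol reaction energy in electronic energy between the separate, relaxed molecules of the two sides at B3LYP/6-31G(d)//B3LYP-D3(BJ)/def2-SVP in the gas phase. Set against B3LYP-D3(BJ)/def2-SVP, B3LYP/6-31G(d)//B3LYP-D3(BJ)/def2-SVP raises the barrier, counted from the separated molecules, by 6.2 kcal/mol; both barriers are in electronic energy in the gas phase.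

And the second of the two? You find a 30.4 kcal/mol barrier in electronic energy above the separated molecules at B3LYP-D3(BJ)/def2-TZVP//B3LYP-D3(BJ)/def2-SVP in the gas phase. The step then carries a -17.0 kcal/mol reaction energy in electronic energy between the separate, relaxed molecules of the two sides at B3LYP-D3(BJ)/def2-TZVP//B3LYP-D3(BJ)/def2-SVP in the gas phase. Set against B3LYP-D3(BJ)/def2-SVP, B3LYP-D3(BJ)/def2-TZVP//B3LYP-D3(BJ)/def2-SVP raises the barrier, counted from the separated molecules, by 4.0 kcal/mol; both barriers are in electronic energy in the gas phase.

Which name comes next? A new one, and it brings a 27.1 kcal/mol barrier in electronic energy above the separated molecules at PBE0-D3(BJ)/def2-TZVP//B3LYP-D3(BJ)/def2-SVP in the gas phase. With it goes a -21.2 kcal/mol reaction energy in electronic energy between the separate, relaxed molecules of the two sides at PBE0-D3(BJ)/def2-TZVP//B3LYP-D3(BJ)/def2-SVP in the gas phase. Set against B3LYP-D3(BJ)/def2-SVP, PBE0-D3(BJ)/def2-TZVP//B3LYP-D3(BJ)/def2-SVP moves the barrier, counted from the separated molecules, by 0.7 kcal/mol: the two values count as about the same; both barriers are in electronic energy in the gas phase.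

That leaves two levels that share one name and part in their basis sets. The first of the pair gives a 31.3 kcal/mol barrier in electronic energy above the separated molecules at M06-2X/6-31G(d)//B3LYP-D3(BJ)/def2-SVP in the gas phase. Opposite it stands a -19.6 kcal/mol reaction energy in electronic energy between the separate, relaxed molecules of the two sides at M06-2X/6-31G(d)//B3LYP-D3(BJ)/def2-SVP in the gas phase. Set against B3LYP-D3(BJ)/def2-SVP, M06-2X/6-31G(d)//B3LYP-D3(BJ)/def2-SVP raises the barrier, counted from the separated molecules, by 4.9 kcal/mol; both barriers are in electronic energy in the gas phase.

What about the second of the pair? There you meet a 33.1 kcal/mol barrier in electronic energy above the separated molecules at M06-2X/6-311+G(d,p)//B3LYP-D3(BJ)/def2-SVP in the gas phase. Beside that barrier you have a -15.3 kcal/mol reaction energy in electronic energy between the separate, relaxed molecules of the two sides at M06-2X/6-311+G(d,p)//B3LYP-D3(BJ)/def2-SVP in the gas phase. Set against B3LYP-D3(BJ)/def2-SVP, M06-2X/6-311+G(d,p)//B3LYP-D3(BJ)/def2-SVP raises the barrier, counted from the separated molecules, by 6.7 kcal/mol; both barriers are in electronic energy in the gas phase.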